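`O=C[C:2](CCC/[CH:1]=[CH:3]/[CH:6]=[CH2:5])=[CH2:4]`

A formyl group and a chain of three methylene groups sit on C2 in the reaction `O=C[C:2](CCC/[CH:1]=[CH:3]/[CH:6]=[CH2:5])=[CH2:4]>>O=C[C@:2]12CCC[C@@H:1]1[CH:3]=[CH:6][CH2:5][CH2:4]2`. The step drawn here, read from left to right, is an intramolecular Diels-Alder reaction. The reactant is a single open chain. Besides these two groups, C2 carries a terminal methylene carbon, C4, through the double bond C4-C2. The far end of the chain of three methylene groups is attached to C1, which bears one hydrogen. C1 is one end of the diene running through C3 and C6, and C5, a second terminal methylene carbon, is the other end. C3 and C6 each bear one hydrogen. The product is a bicyclic aldehyde, and two bonds are new in it: C5-C4 forms between the two terminal carbons, and C1-C2 forms between the two carbons that carry the chain. C5-C6 drops to a single bond, C3-C1 drops to a single bond, and C4-C2 drops to a single bond, while C6-C3 rises to a double bond. C1, C3, C6, C5, C4 and C2 make up a six-membered ring, and C1, C2 and the three methylene groups make up a five-membered ring. In the product, C2 has four carbon neighbours, one of them the formyl carbon, and C1 has three carbon neighbours and one hydrogen. Reaction energies are differences between the reactant and the product, each at its lowest located minimum; all energies are electronic energies in the gas phase; one set of geometries, optimised at B3LYP-D3(BJ)/def2-SVP, serves both levels. This step's reaction energy is -26.4 kcal/mol at M06-2X/def2-TZVP and -29.7 kcal/mol at ωB97M-V/def2-TZVP: a shift of -3.3 kcal/mol. For this class (360 counted steps), the median shift is -3.2 kcal/mol, with eight of ten between -4.0 kcal/mol and -2.5 kcal/mol; this step is among those counted and lies inside that span. Given a further step of the class, the class's rule gives its reaction energy at ωB97M-V/def2-TZVP as the one at M06-2X/def2-TZVP less 3.2 kcal/mol, with a margin of 0.8 kcal/mol (how far the span above reaches from its median); that margin is on the change of level alone. For this step the rule yields -26.4 kcal/mol less 3.2 kcal/mol, that is -29.6 kcal/mol, where ωB97M-V/def2-TZVP gives -29.7 kcal/mol, 0.1 kcal/mol away, inside the margin.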